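`[N-:4]=[N+:9]=[O:3].Brc1ccc(C[C:6]#[CH:5])cc1`

Ring first. Five atoms make up the ring of the transition state: O3, N9 and N4 from one molecule, C5 and C6 from the other. Here is the step as drawn, to read everything off later: `[N-:4]=[N+:9]=[O:3].Brc1ccc(C[C:6]#[CH:5])cc1>>Brc1ccc(C[c:6]2[n:4][n:9][o:3][cH:5]2)cc1`. As drawn, from left to right, this step is a 1,3-dipolar cycloaddition of nitrous oxide to an alkyne.

Taking the left side apart. `[N-:4]=[N+:9]=[O:3]` is a chain of three atoms: N4 at one end with the negative formal charge, N9 in the middle with the positive one, O3 at the other end. N4 is double-bonded to N9, and N9 is double-bonded to O3. `Brc1ccc(C[C:6]#[CH:5])cc1` has its triple bond between C5 and C6. C5 carries the terminal hydrogen. C6 carries the methylene group, and that group links to a benzene ring with a bromine at the opposite ring position.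

The right side, `Brc1ccc(C[c:6]2[n:4][n:9][o:3][cH:5]2)cc1`, has a ring of five atoms, with the methylene group still on C6 and the hydrogen still on C5. Two bonds form as drawn: O3-C5 and N4-C6. So O3 pairs with the hydrogen-bearing carbon C5, and N4 pairs with C6, the carbon that bears the methylene group. N9 gains no new neighbour and stays between O3 and N4. The bromine and the benzene ring stay out of the bond changes as drawn.

Conventions for these notes. Unless something else is named, an energy here is an electronic energy at B3LYP-D3(BJ)/def2-SVP in the gas phase and a barrier is counted from the complex of the two partners. The bond orders are of Wiberg's kind, in the IAO basis.

Now along the path, from the reactant end towards the product end. The atoms to keep an eye on are O3 and C5, then N4 and C6, the two pairs that stand unbonded in the drawn reactants. Looking at those two pairs, once 27% of the stretch of the path in which the bonds change lies behind, the electronic energy at B3LYP-D3(BJ)/def2-SVP in the gas phase has come to 27.8 kcal/mol above the complex of the two partners; O3-C5 measures 2.18 Å (bond order 0.22), N4-C6 measures 2.12 Å (0.28).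

Where does the transition state lie? 33% of the stretch of the path in which the bonds change lies before the transition state.

How high is it? The step has to clear a barrier of 28.5 kcal/mol in electronic energy above the complex of the two partners at B3LYP-D3(BJ)/def2-SVP in the gas phase. Beside that stands a barrier of 32.5 kcal/mol in electronic energy above the complex of the two partners at ωB97M-V/def2-TZVP//B3LYP-D3(BJ)/def2-SVP in the gas phase.

Is this transition state early or late? Early or late is judged here by the bond orders: on average the two forming bonds have come 27% of their way at the transition state (early under 40%, late over 60%), which makes it early; the place on the way, in per cent of the stretch, is a second measure. Along the path the bonds change in one stage.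

Then O3-C5 and N4-C6 once more: once 77% of the stretch of the path in which the bonds change lies behind, the electronic energy at B3LYP-D3(BJ)/def2-SVP in the gas phase has come to 5.1 kcal/mol below the complex of the two partners; O3-C5 measures 1.68 Å (bond order 0.85), N4-C6 measures 1.58 Å (0.97).

At 77% of that stretch the path is not yet at its end: the energy there lies 35.1 kcal/mol above the minimum at the product end of the path. The step as a whole carries a reaction energy of -40.2 kcal/mol in electronic energy between the minima at the two ends of the path at B3LYP-D3(BJ)/def2-SVP in the gas phase.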